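The forecaster thought first of a hydrogen shift within a small cycle of reacting atoms, joined to the opening of a small carbon ring. The structures themselves are quickly read. The reactant `O[C@@H:1]1CC/[C:7]1=[N:4]/[OH:3]` holds a small carbon ring in which C1 bears a hydroxyl group and its neighbour C7 is doubly bonded to N4; N4 carries O3, and O3 carries H3. The product `O[CH2:1]CC[C:7]#[N+:4][O-:3]` is an open chain in which C7 is drawn with a triple bond to N4, N4 has a formal positive charge and O3 a formal negative one. Between the two drawings C7-C1 breaks, O3-H3 breaks and C1-H3 forms. The reacting atoms H3, O3, N4, C7 and C1 make up a ring of five atoms at the transition state.

The forecaster reasoned that two sets of influences would oppose each other in the barrier. It reasoned that the opening of the small ring and the making of a triple bond would reduce the cost of cleaving the ring bond. It thought that the acidic hydrogen of the oxime would be cheap to transfer. Against this, the forecaster argued that a cycle of only five atoms would force a poor geometry on the hydrogen shift. It reasoned further that the hydrogen would have to land on a carbon that is losing a bond of its own, and that the hydroxyl group there would give only weak help. The forecaster judged that the medium would give no relief to the charge separation building up in the nitrile oxide end. A demanding barrier was therefore expected, and the opening of the ring was expected to keep it from being greater.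

On the geometry, the forecaster expected the ring bond to be stretched a good deal at the transition state, since it thought that this bond would yield readily. The bond from oxygen to hydrogen was expected to be only moderately extended. The forecaster concluded that bond breaking would be advanced while the hydrogen transfer would remain incomplete, and it guessed a central transition state on those grounds.

Bond orders (Wiberg, IAO basis) and IAO charges are ours, at B3LYP-D3(BJ)/def2-SVP on the geometries of the data set of Grambow, Pattanaik and Green, as is any energy named at that level. The saddle point and the energies at ωB97X-D3/def2-TZVP are that set's own: electronic energies in the gas phase, each side as the set optimised it. The set checked that the motion of the imaginary mode fits the bonds that change, and it reports no path followed down from the saddle point.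

The two bonds that break are taken up next, each in the reactant and then at the saddle point. The calculation gives C7-C1 at 1.51 Å in the reactant and O3-H3 at 0.96 Å. The saddle point shows C1-H3 at 1.35 Å and C7-C1 at 2.04 Å and O3-H3 at 1.35 Å at the transition state. In bond orders the calculation gives C1-H3 with a bond order of 0.51, and the bond order of C7-C1 at the transition state, 0.35, and that of O3-H3, 0.37, are about the same. The bonds of the oxime unit are described by N4-C7 with a bond order of 2.07 at the transition state and O3-N4 with a bond order of 1.21. On how far each changing bond has come: C1-H3 stands at 54% of its change in bond order, and C7-C1 stands at 64% of its change in bond order. For the bond from oxygen to hydrogen, O3-H3 stands at 56% of its change in bond order. On the two bonds to the hydrogen: at the transition state, O3-H3 and C1-H3 are about equally far along. Over the whole set, on average the three forming and breaking bonds stand at 58% of their change in bond order at the transition state, and the calculation gives a synchronicity of 0.95 at the transition state. The migrating hydrogen has a charge of 0.37 e on H3 in the reactant and a charge of 0.20 e on H3 at the transition state. The carbon that receives it has a charge of 0.08 e on C1 in the reactant and a charge of -0.05 e on C1 at the transition state.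

With the geometry in place, the question is how high the saddle point stands. The calculation gives a barrier of 71.4 kcal/mol above the reactant. The two sides are separated by a 5.9 kcal/mol reaction energy. For the back reaction the calculation gives a reverse barrier above the product that comes to 65.5 kcal/mol.

The verdicts can now be set out item by item. On the ring bond: the blind forecast of 2.10 Å for C7-C1 at the transition state was 0.06 Å too long, which counts as a hit. On the bond from oxygen to hydrogen: the forecast of 1.30 Å for O3-H3 was 0.05 Å too short, which counts as a hit. On the position of the transition state: the blind forecast that the transition state would be central holds: the transition state is central. On the energy: the blind forecast of 49.0 kcal/mol for the barrier was 22.4 kcal/mol too low.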